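A: On seeing `[H]/N=[C:1](\[N:8]=[CH2:2])[N:5](C)N` next to `[H]/N=[C:1]1\[N-:8][CH2:2][N@@+:5]1(C)N`, the forecaster thought of an intramolecular addition. As drawn, N5 carries a methyl group and an amino group, and C2 is the methylene end of the chain that runs from C1 through N8.

B: What changes in the drawing?

A: A new bond, N5-C2, closes a ring of four atoms: C1, N8, C2 and N5. In the product N5 bears a formal positive charge and N8 a formal negative one. The double bond C2-N8 drops to a single bond. Nothing is broken.

B: How did the forecaster get from there to a barrier?

A: The forecaster reasoned that a ring of four atoms would compress the approach of the nitrogen to the carbon. It reasoned that the chain around the central carbon would have to give up its conjugation. The forecaster judged the nitrogen a poor nucleophile, since its lone pair was thought to be shared with the chain and the amino neighbour should deactivate it. The forecaster pictured the methylene carbon as an unactivated partner. With separated charges and nothing around to steady them, the barrier was expected to be high.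

B: And the place of the transition state?

A: The forecaster argued that a product with separated charges in a small ring should lie well above the reactant. From that the forecaster inferred a late transition state, and it reasoned that the new bond should already be fairly short there.

B: Then geometry first. How long is the new bond at the saddle point?

A: The calculation gives N5-C2 at 1.92 Å at the transition state, against N5-C2 at 1.53 Å at the product end of the path. On that length: the blind forecast of 1.82 Å for N5-C2 at the transition state is 0.10 Å shorter than the calculated value and counts as a hit. The stationary point carries a single imaginary frequency of 470i cm-1.

B: How is bonding counted?

A: For that, bond orders are Wiberg bond orders in the IAO basis and charges are IAO charges, at B3LYP-D3(BJ)/def2-SVP. The calculation gives a bond order of 0.53 for N5-C2 at the transition state and a bond order of 1.36 for C2-N8. The other two ring bonds show a bond order of 0.84 for N5-C1 and a bond order of 1.29 for C1-N8.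

B: Do these changes come apart along the path?

A: According to the calculation, along the path the bonds change in one stage.

B: Where on its own scale does the new bond stand?

A: By the calculation, N5-C2 stands at 59% of its change in bond order at the transition state. On the position of the transition state: the blind forecast that the transition state would be late does not hold: the transition state is central.

B: Now the energies. Under which convention?

A: Throughout, the level is ωB97M-V/def2-TZVP//B3LYP-D3(BJ)/def2-SVP in the gas phase and the energies are given in electronic energy, unless something else is named; a barrier is counted from the minimum at the reactant end of the path. From ring-open to ring-closed minimum the calculation gives a reaction energy of 27.5 kcal/mol in electronic energy between the minima at the two ends of the path at ωB97M-V/def2-TZVP//B3LYP-D3(BJ)/def2-SVP in the gas phase.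

B: And the height of the climb?

A: The calculation gives a barrier in electronic energy above the minimum at the reactant end of the path at ωB97M-V/def2-TZVP//B3LYP-D3(BJ)/def2-SVP in the gas phase that comes to 42.1 kcal/mol. On the barrier: the blind forecast of 38.0 kcal/mol for the barrier in electronic energy above the minimum at the reactant end of the path at ωB97M-V/def2-TZVP//B3LYP-D3(BJ)/def2-SVP in the gas phase lies 4.1 kcal/mol under the calculated value.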